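`CC(C)C[C@@:3]1(C)[CH:6]=[CH:8][CH2:9][S:5]1(=O)=O>>CC(C)C/[C:3](C)=[CH:6]/[CH:8]=[CH2:9].O=[S:5]=O`

`COc1ccc([C@:3]2(C)[CH:6]=[CH:8][CH2:9][S:5]2(=O)=O)cc1>>COc1ccc(/[C:3](C)=[CH:6]/[CH:8]=[CH2:9])cc1.O=[S:5]=O`

As drawn, from left to right, either reaction is a cheletropic loss of sulfur dioxide from a 3-sulfolene to a diene.

What stays the same in both reactions is the ring and what happens to it. In the isobutyl member and in the 4-methoxyphenyl member alike, the reactant is a five-membered ring of one sulfur atom and four carbon atoms. S5 carries two doubly bonded oxygen atoms and is bonded within the ring to C3 and to the methylene carbon C9. C6 and C8 are joined by a double bond; C6 is bonded to C3, and C8 to C9. C3 has four bonds: to S5, to C6, to a methyl group and to the group that varies.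

The bonds C3-S5 and C9-S5 break in each reaction. No bond forms between atoms that were apart. C3-C6 rises to a double bond, C8-C9 rises to a double bond, and C6-C8 drops to a single bond.

The group changed from one member to the other stands directly on C3, an atom that loses a bond. In the isobutyl member it is a saturated four-carbon chain, attached through its methylene carbon. In the 4-methoxyphenyl member it is a benzene ring, attached through one ring carbon, with a methoxy group on the ring carbon opposite.

The products are sulfur dioxide, made up of S5 and its two oxygen atoms, and a diene running C3, C6, C8, C9, with a methylene end at C9 and with the methyl group and the varied group on C3.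

No lower barrier is named where the two lie within 1.0 kcal/mol; both members' barriers are counted from the reactant at its lowest located minimum; electronic energy and the level B3LYP-D3(BJ)/def2-SVP hold for every barrier here; one set of geometries, from the gas phase, serves both media.

In the gas phase one finds a barrier of 22.5 kcal/mol for the isobutyl member and of 17.2 kcal/mol for the 4-methoxyphenyl member: the two lie 5.3 kcal/mol apart, and the 4-methoxyphenyl member has the lower barrier.

In a conductor-like polarizable continuum model of toluene, the isobutyl member has a barrier of 22.7 kcal/mol and the 4-methoxyphenyl member one of 17.7 kcal/mol; the 4-methoxyphenyl member's is the lower by 5.0 kcal/mol.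

The change from the gas phase to the conductor-like model of toluene moves the isobutyl member's barrier by +0.2 kcal/mol and the 4-methoxyphenyl member's by +0.5 kcal/mol; taken as the 4-methoxyphenyl member's barrier less the isobutyl member's, the gap is -5.3 kcal/mol in the gas phase and -5.0 kcal/mol in the conductor-like model of toluene, a move of 0.3 kcal/mol.

Taking the counted pairs of the class together, 397 pairs of 293 reactions, by size, the median move is 0.6 kcal/mol for a barrier and 0.4 kcal/mol for a gap, and eight gaps of ten move by 0.8 kcal/mol or less; the order that is called in the gas phase, in 225 pairs, stands in the conductor-like model of toluene in 197, is turned round in none and is too close to call in 28; the count holds this pair too.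

When a further pair of the class is taken up, the gap in the gas phase stands for the gap in the conductor-like model of toluene, give or take 0.8 kcal/mol in eight cases of ten; a single barrier moves further, though by less than twice as much: 0.6 kcal/mol in the median against 0.4 kcal/mol; these numbers leave aside how near the continuum model comes to the truth.

For this pair the gap's move is 0.3 kcal/mol: within the 0.8 kcal/mol of eight in ten; and the order stands: the lower barrier is the 4-methoxyphenyl member's in the gas phase and in the conductor-like model of toluene.

How often such an estimate holds was counted on some computed cases of the class; for further cases it may hold less often.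

With the geometries unchanged, a better level, ωB97M-V/def2-TZVP, gives gas-phase barriers of 36.0 kcal/mol for the isobutyl member and 31.8 kcal/mol for the 4-methoxyphenyl member.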